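At the reactant end of the path stand two molecules, `N#Cc1cccc([N:4]=[N+:1]=[N-:6])c1` and `[CH2:2]=[C:9](C)C=O`. One carries a benzene ring with a cyano group and, meta to it, a chain of three nitrogens: N4 is bonded to the ring, N1 in the middle bears the formal positive charge, and N6 at the end of the chain bears the formal negative charge. The other has a carbon-carbon double bond, C9-C2: C2 is a methylene end, and C9 bears a methyl group and an aldehyde group.

With labels, the step reads `N#Cc1cccc([N:4]=[N+:1]=[N-:6])c1.C[C:9](C=O)=[CH2:2]>>C[C@@:9]1(C=O)[N:4](c2cccc(C#N)c2)[N:1]=[N:6][CH2:2]1`.

The step drawn here, read from left to right, is a 1,3-dipolar cycloaddition of an azide to an alkene.

Reading the two sides of the drawing against each other, two bonds form: N4-C9 and N6-C2. The drawing fixes which end goes where: N4, the nitrogen that bears the aryl ring, is bonded to the substituted carbon C9 in the product, and N6 is bonded to the methylene end C2. The product holds a ring of five atoms: N4, N1, N6, C2 and C9. C9-C2 drops to a single bond, and so does N4-N1. The methyl and aldehyde groups stay on C9, and the cyano group stays on the benzene ring.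

The path needs a setting for its numbers. The setting, unless another is named: electronic energy, B3LYP-D3(BJ)/def2-SVP, the gas phase, with a barrier measured from the complex of the two partners. The charges are IAO charges and the bond orders are of Wiberg's kind, in the IAO basis.

Two pairs of atoms carry the step: N4 with C9, and N6 with C2. What lengths and bond orders do these pairs show near the opening of the stretch, and what energy goes with them? The point at 4% of the stretch of the path in which the bonds change has an electronic energy at B3LYP-D3(BJ)/def2-SVP in the gas phase of 9.3 kcal/mol above the complex of the two partners, with 2.57 Å for N4-C9 (bond order 0.04), 2.50 Å for N6-C2 (0.08).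

Where does the transition state lie? The transition state is reached at 44% of the stretch of the path in which the bonds change.

How far have the two new bonds come there, counted in bond order? The two forming bonds have made 37% of their change in bond order at the transition state, on average: by that measure (under 40% early, over 60% late) it is early; where it lies on the way, in per cent of the stretch, is another measure.

How high is the barrier at this transition state? The climb comes out as a barrier of 18.7 kcal/mol above the complex of the two partners, in electronic energy at B3LYP-D3(BJ)/def2-SVP in the gas phase. Beside it stands a barrier of 23.9 kcal/mol above the complex of the two partners, in electronic energy at ωB97M-V/def2-TZVP//B3LYP-D3(BJ)/def2-SVP in the gas phase. The path has a single stage.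

Back to N4, C9, N6 and C2: what lengths and bond orders stand at the transition state? The point at 44% of the stretch of the path in which the bonds change has an electronic energy at B3LYP-D3(BJ)/def2-SVP in the gas phase of 18.7 kcal/mol above the complex of the two partners, with 2.24 Å for N4-C9 (bond order 0.26), 1.98 Å for N6-C2 (0.46). The path goes on beyond the point at 44% of that stretch: the energy there is still 33.8 kcal/mol above the minimum at the product end of the path. The calculation gives a reaction energy of -15.1 kcal/mol between the minima at the two ends of the path, in electronic energy at B3LYP-D3(BJ)/def2-SVP in the gas phase.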